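I start from the drawing: `COC(=O)C[C:4]#[N+:7][N-:3][C:2](C(C)(C)C)=[O:1]>>COC(=O)C[c:4]1[n:7][n:3][c:2](C(C)(C)C)[o:1]1`. C4 carries a methylene group, and that methylene group carries the ester group. C2 carries the tert-butyl group and the carbonyl oxygen O1. Between C4 and C2 stand N7 and N3, with the formal plus charge on N7 and the formal minus charge on N3. C4-N7 is drawn as a triple bond. The step drawn here, read from left to right, is a ring closure of an N-acyl nitrile imine to a 1,3,4-oxadiazole.

I list the changes. C4-O1 forms. The ring in the product has five atoms. C2-O1 drops to a single bond. N3-C2 gains double-bond character. C4-N7 drops from a triple bond to a double bond. I fix my terms here: by bond order is meant the Wiberg bond order in the IAO basis, by charge the IAO charge, at B3LYP-D3(BJ)/def2-SVP.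

How close has O1 come to C4 at the saddle point? The optimised structure has C4-O1 at 2.32 Å at the transition state, and the finished ring has C4-O1 at 1.36 Å at the product end of the path. How much of the new bond exists at the saddle point? I find a bond order of 0.21 for C4-O1 at the transition state. C4-O1 has covered 15% of the way to its product bond order. And the three bonds that were drawn from the start? The same structure carries a bond order of 2.26 for C4-N7, a bond order of 1.21 for N3-C2 and a bond order of 1.64 for C2-O1.

Where on the path am I? The transition state is early. Is there an intermediate stage to look for? The path runs in one stage.

Which way does charge move on the two atoms that meet? I take the reactant: it has a charge of 0.08 e on C4 at the reactant end of the path and a charge of -0.48 e on O1. I set the saddle point beside it: there I read a charge of 0.17 e on C4 at the transition state and a charge of -0.46 e on O1.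

Next I turn to energy. Unless something else is named, barriers are counted from the minimum at the reactant end of the path and given in enthalpy, in the gas phase, at ωB97M-V/def2-TZVP//B3LYP-D3(BJ)/def2-SVP. How high is the climb? The calculation gives a 3.6 kcal/mol barrier at ωB97M-V/def2-TZVP//B3LYP-D3(BJ)/def2-SVP in the gas phase, in enthalpy, above the minimum at the reactant end of the path. Where does the step end? It ends with a reaction energy of -42.9 kcal/mol at ωB97M-V/def2-TZVP//B3LYP-D3(BJ)/def2-SVP in the gas phase, in enthalpy, between the minima at the two ends of the path.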